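Notes to self, one step. Start with the groups. In `CCCc1ccc(-[n:4]2[n:8][n:5][c:3](C)[n:1]2)cc1` a benzene ring sits on N4, with a propyl chain para to that attachment, and a methyl group sits on C3. The reaction as drawn: `CCCc1ccc(-[n:4]2[n:8][n:5][c:3](C)[n:1]2)cc1>>CCCc1ccc([N-:4][N+:1]#[C:3]C)cc1.[N:8]#[N:5]`. As drawn, from left to right, this step is a loss of dinitrogen from a 2,5-disubstituted tetrazole to a nitrile imine.

The reactant is a single molecule built around a five-membered ring of four nitrogens and one carbon. Going round the ring, the atoms run N4, N8, N5, C3, N1 and back to N4. N4 therefore has N8 and N1 as ring neighbours, and C3 has N5 and N1. N1 stands between the two substituted ring atoms and carries no group of its own. N8 and N5 are adjacent ring atoms and carry no groups either.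

Two ring bonds break: C3-N5 and N4-N8. These are exactly the two bonds that tie the N8 and N5 pair to the rest of the ring, and with both gone the ring is open and one molecule has become two. One product is `[N:8]#[N:5]`, where N8-N5 is drawn as a triple bond and each of the two atoms has the other as its sole neighbour. The other product is `C[C:3]#[N+:1][N-:4]c1ccc(CCC)cc1`, an open chain in which C3-N1 is drawn as a triple bond. N1 now bears a formal positive charge and keeps N4 as its neighbour, while N4 bears a formal negative charge. The benzene ring stays on N4 and the methyl group stays on C3.

Counted from the minimum at the reactant end of the path: electronic energies, gas phase, geometries from B3LYP-D3(BJ)/def2-SVP throughout. From B3LYP-D3(BJ)/def2-SVP to ωB97M-V/def2-TZVP this step's barrier goes from 39.6 kcal/mol to 47.4 kcal/mol: by +7.8 kcal/mol. For that change the class's median is +7.6 kcal/mol over 55 steps computed alike; eight of ten lie between +7.3 kcal/mol and +7.9 kcal/mol; this step lies inside that span. A next step of this class computed alike: its barrier at B3LYP-D3(BJ)/def2-SVP plus the class's median, give or take 0.3 kcal/mol, is what to expect at ωB97M-V/def2-TZVP: it held in eight of ten or more of these steps. For this step the sum is 47.2 kcal/mol and the barrier at ωB97M-V/def2-TZVP 47.4 kcal/mol: 0.2 kcal/mol apart, within the allowance; with nothing added the two barriers lie 7.8 kcal/mol apart; this step is one of the 55 steps counted.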